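What could the forecaster see? The drawn structures, the list of changing bonds, the level and the medium. It saw no number. I go the same way and begin with the drawing.

The reactant is `C[N:1](N)[C:5](=O)[O:2][CH3:8]`. N1 carries a methyl group and an amino group, and it is bonded to the carbonyl carbon C5. C5 is bonded to O2, and O2 carries the methyl carbon C8. The products are `C[N:1](N)[CH3:8]` and `O=[C:5]=[O:2]`. I set the two sides next to each other. C8-N1 forms. C8-O2 breaks. N1-C5 breaks. The reacting atoms N1, C5, O2 and C8 make a ring of four atoms at the saddle point. One molecule goes in, two come out.

Now the forecaster's reasoning. The forecaster reasoned that a methyl transfer inside so small a ring would force the new partner to approach C8 from the side of the departing one. It reasoned that C8 could then not take up the linear, inverted arrangement that makes substitution at a methyl carbon easy. The forecaster pictured C8 roughly equidistant from O2 and N1, with both partial bonds expected to be long and weak. It thought that the delocalisation of the nitrogen lone pair into the carbonyl group would have to be given up as N1-C5 lengthens. The forecaster judged that the amino and methyl groups on N1 would help the attack on C8 only a little. A costly barrier was therefore expected. The forecaster argued that breaking at O2 and making at N1 should be comparable in progress, with N1-C5 expected to be only partly broken. The forecaster concluded that the transition state should be central, that C8-N1 should be long and that N1-C5 should be clearly stretched.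

I turn to the geometry. The calculation gives lengths of 2.15 Å for C8-N1 and 2.07 Å for C8-O2 and 1.51 Å for N1-C5 at the transition state.

I want bond orders next, and I fix the meaning before I use them: charges are IAO charges and bond orders are Wiberg bond orders in the IAO basis, at B3LYP-D3(BJ)/def2-SVP on the data set's geometries. At the methyl carbon the calculation gives a C8-N1 bond order of 0.41 at the transition state and a C8-O2 bond order of 0.41. In the carbamate part it gives an N1-C5 bond order of 0.82 and a C5-O2 bond order of 1.36. On the two breaking bonds: the bond order of C8-O2 at the transition state, 0.41, is smaller than that of N1-C5, 0.82. How far has each bond come? On the methyl carbon: C8-N1 stands at 40% of its change in bond order at the transition state, and C8-O2 stands at 57% of its change in bond order. On the bond to the carbonyl carbon: N1-C5 stands at 30% of its change in bond order. Over the three: on average the three forming and breaking bonds stand at 42% of their change in bond order.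

Now the energies. The convention comes before any of them: the level is B3LYP-D3/TZVP in the gas phase and the energies are given in electronic energy, unless something else is named; a barrier is counted from the reactant as the data set optimised it on its own. The energies are the RGD1 data set's own, at B3LYP-D3/TZVP; the set assigned the saddle point to this reaction with a trained classifier and reports no path followed from it at a DFT level; bond orders and charges are ours, at B3LYP-D3(BJ)/def2-SVP on the data set's geometries. The calculation gives a barrier in electronic energy at B3LYP-D3/TZVP in the gas phase (above the reactant as the data set optimised it on its own) that comes to 65.5 kcal/mol. Between the two sides it gives a reaction energy of -2.9 kcal/mol in electronic energy at B3LYP-D3/TZVP in the gas phase (between the molecules of the two sides, each as the data set optimised it on its own). For the way back it gives a reverse barrier of 68.4 kcal/mol in electronic energy at B3LYP-D3/TZVP in the gas phase (above the separate products, each as the data set optimised it on its own).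

The verdicts, one at a time. On the barrier: the blind forecast of 60.0 kcal/mol for the barrier in electronic energy at B3LYP-D3/TZVP in the gas phase (above the reactant as the data set optimised it on its own) lies 5.5 kcal/mol under the calculated value. On the position of the transition state: the blind forecast that the transition state would be central holds: this is a central transition state. On the forming bond: the blind forecast of 2.05 Å for C8-N1 at the transition state is 0.10 Å shorter than the calculated value and counts as a hit. On the bond to the carbonyl carbon: the forecast of 1.75 Å for N1-C5 is 0.24 Å longer than the calculated value.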